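Look at the drawn step with me: `O=C1CC/[N+:6](=[CH:9]/C2CCC2)[N-:7]1.C[CH:1]=[O:3]>>C[C@H:1]1[C@@H:9](C2CCC2)[N:6]2CCC(=O)[N:7]2[O:3]1`. On the left, C9 carries a cyclobutyl group and one hydrogen, and it is double-bonded to N6, which bears the formal positive charge. Next to N6 stands N7 with the formal negative charge, and N7 is bonded to a carbonyl carbon. The ring of this charged partner is five-membered. In the other partner, C1 carries a methyl group and one hydrogen, and it is double-bonded to O3. What must change? C9-C1 forms and N7-O3 forms. C9-N6 drops to a single bond, and C1-O3 drops to a single bond.

As drawn, from left to right, this step is a 1,3-dipolar cycloaddition of an azomethine imine to a carbonyl group. This way round is one of two ways in which these two partners could add; calculation alone does not settle which way such partners take in an experiment.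

How high is the barrier of this step? And is there one figure to quote, or several? Fix the convention now: energies are given in electronic energy at ωB97M-V/def2-TZVP//B3LYP-D3(BJ)/def2-SVP in the gas phase and a barrier is counted from the separated molecules, unless something else is named. On that footing, the calculation places a 24.2 kcal/mol barrier at ωB97M-V/def2-TZVP//B3LYP-D3(BJ)/def2-SVP in the gas phase, in electronic energy, above the separated molecules.

Now walk through the kinds of energy. Zero-point energy comes in next, and the saddle point carries a 26.7 kcal/mol barrier at ωB97M-V/def2-TZVP//B3LYP-D3(BJ)/def2-SVP in the gas phase, in electronic energy with zero-point energy, above the separated molecules. Enthalpy is the following kind, with a 25.5 kcal/mol barrier at ωB97M-V/def2-TZVP//B3LYP-D3(BJ)/def2-SVP in the gas phase, in enthalpy, above the separated molecules. Free energy then brings a 40.4 kcal/mol barrier at ωB97M-V/def2-TZVP//B3LYP-D3(BJ)/def2-SVP in the gas phase, in free energy (harmonic, 1 atm), above the separated molecules. What about the low modes? Their treatment gives a 40.4 kcal/mol barrier at ωB97M-V/def2-TZVP//B3LYP-D3(BJ)/def2-SVP in the gas phase, in free energy (low modes after Grimme, 1 atm), above the separated molecules.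

One more choice remains. The standard state of a free energy is the reference condition at which each species is taken to be present, and for a dissolved species that reference is a fixed concentration. With this reference, you read a 38.5 kcal/mol barrier at ωB97M-V/def2-TZVP//B3LYP-D3(BJ)/def2-SVP in the gas phase, in free energy (harmonic, 1 M), above the separated molecules. Treat the low modes as well, and you arrive at a 38.5 kcal/mol barrier at ωB97M-V/def2-TZVP//B3LYP-D3(BJ)/def2-SVP in the gas phase, in free energy (low modes after Grimme, 1 M), above the separated molecules.

Where does the count begin? The calculation also has a 34.4 kcal/mol barrier at ωB97M-V/def2-TZVP//B3LYP-D3(BJ)/def2-SVP in the gas phase, in electronic energy, above the complex of the two partners. In free energy, the same zero carries a 37.3 kcal/mol barrier at ωB97M-V/def2-TZVP//B3LYP-D3(BJ)/def2-SVP in the gas phase, in free energy (low modes after Grimme, 1 M), above the complex of the two partners.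

Now turn to the level used for the geometries. How far apart do the two zeros lie there? Counted from the complex of the two partners the barrier in electronic energy at B3LYP-D3(BJ)/def2-SVP in the gas phase is 12.8 kcal/mol higher than counted from the separated molecules. The depth of the complex is no sharp number here: in a double-zeta basis close partners borrow each other's basis functions, and that lowers both the complex and the transition state by a few kcal/mol against the separated molecules.

Where does the step lead? The geometry level finds a 26.9 kcal/mol reaction energy at B3LYP-D3(BJ)/def2-SVP in the gas phase, in electronic energy, between the minima at the two ends of the path. The step ends with a 20.2 kcal/mol reaction energy at ωB97M-V/def2-TZVP//B3LYP-D3(BJ)/def2-SVP in the gas phase, in electronic energy, between the minima at the two ends of the path.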